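`O=[C:6]1[O:3][CH2:7][CH:4]=[CH:1][C@H:5]1C1CC1>>O=[C:6]=[O:3].C1CC1/[CH:5]=[CH:1]/[CH:4]=[CH2:7]`

`O=[C:6]1[O:3][CH2:7][CH:4]=[CH:1][C@@H:5]1C1CCCC1>>O=[C:6]=[O:3].C1CCC(/[CH:5]=[CH:1]/[CH:4]=[CH2:7])C1`

The pair shown is made of two reactions of a single class: from left to right as drawn, a retro-hetero-Diels-Alder loss of carbon dioxide from a 3,6-dihydro-2-pyranone to a diene each time.

Both left-hand sides hold one six-membered ring: C6 carries the carbonyl oxygen and is bonded to the ring oxygen O3, O3 to the methylene carbon C7, C7 to C4, C4 by a double bond to C1, C1 to C5, and C5 closes the ring at C6. Both right-hand sides hold two molecules: carbon dioxide, made up of C6, O3 and the carbonyl oxygen, and an open-chain diene with the carbon sequence C5, C1, C4, C7. In both reactions two ring bonds break, C5-C6 and C7-O3. C5-C1, C4-C7 and O3-C6 each rise to a double bond, and C1-C4 drops to a single bond. The one group that is changed is the ring attached to C5: the cyclopropyl member has a ring of three carbon atoms there, the cyclopentyl member a ring of five. On the left-hand side of each reaction, this group sits directly on C5, a ring atom whose bonds change and which also bears one hydrogen. On the right-hand side, it sits on C5 as an end of the diene, and C7 is the methylene end.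

Neither the kind of energy nor the medium changes: each number is an electronic reaction energy in the gas phase; the structures of reactants and products were optimised once, at B3LYP-D3(BJ)/def2-SVP, and both levels use them; a reaction energy is, for both members, the difference between the separate, relaxed molecules of the two sides, left-hand side subtracted from right-hand side; a difference of 1.0 kcal/mol or less is too close to call; above that, the lower reaction energy is the more negative or less positive one.

The cyclopropyl member has a reaction energy of -2.4 kcal/mol at B3LYP-D3(BJ)/def2-SVP, the cyclopentyl member one of -0.3 kcal/mol; the difference comes to 2.1 kcal/mol, and the lower value belongs to the cyclopropyl member.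

At ωB97M-V/def2-TZVP, -1.9 kcal/mol is computed as the reaction energy of the cyclopropyl member, -0.5 kcal/mol as that of the cyclopentyl member, so that the cyclopropyl member lies 1.4 kcal/mol lower.

On paper, the cyclopentyl member's reaction forwards and the cyclopropyl member's backwards add up to an exchange, whose energy is the cyclopentyl member's reaction energy less the cyclopropyl member's.

On going from B3LYP-D3(BJ)/def2-SVP to ωB97M-V/def2-TZVP the reaction energy of the cyclopropyl member shifts by +0.5 kcal/mol, the one of the cyclopentyl member by -0.2 kcal/mol; the difference reads +2.1 kcal/mol at B3LYP-D3(BJ)/def2-SVP and +1.4 kcal/mol at ωB97M-V/def2-TZVP and so changes by 0.7 kcal/mol.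

For 387 pairs from 306 reactions of the class, one reaction energy shifts by 1.3 kcal/mol and a pair's difference by 0.4 kcal/mol (median sizes); in eight pairs out of ten the difference changes by 1.2 kcal/mol at most; ranking is possible at B3LYP-D3(BJ)/def2-SVP for 285 pairs: at ωB97M-V/def2-TZVP the ranking comes out the same in 254, opposite in none, too close to call in 31; this pair is part of that count.

In the case of one more pair from this class, estimate the difference at ωB97M-V/def2-TZVP by the one at B3LYP-D3(BJ)/def2-SVP; eight times out of ten the two lie within 1.2 kcal/mol; the lower member stays the lower in 254 of 285 pairs that can be ranked; the 0.4 kcal/mol of a difference compares with 1.3 kcal/mol for a reaction energy on its own: at least double; the 1.2 kcal/mol reflects how the differences scatter, not how accurate either level is.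

For this pair the rule is off by 0.7 kcal/mol, a miss within the 1.2 kcal/mol that covers eight pairs in ten; the ranking is the same both times: the cyclopropyl member lies lower at B3LYP-D3(BJ)/def2-SVP and at ωB97M-V/def2-TZVP.

How often such an estimate holds was counted on some computed cases of the class; for further cases it may hold less often.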